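Start at the reactant end, with every bond still as drawn. One partner is `[NH2+]=[CH:1][NH:3][O-:5]`, the other is `[H][H]`, and the product is `N[CH2:1][NH:3][OH:5]`. In the first partner C1 carries one hydrogen, a double bond to a positively charged nitrogen, and a single bond to N3. N3 in turn carries O5, which bears the negative formal charge. The second partner is nothing but two hydrogen atoms, Ha and Hb, joined to each other.

Comparing the two sides of the equation shows what has to happen. C1-Ha forms. O5-Hb forms. Ha-Hb breaks. The charges drawn on the outer nitrogen and on O5 are both gone in the product, and the double bond from C1 to that nitrogen is drawn single there. The atoms involved are C1, N3, O5, Hb and Ha, so the reacting atoms close a ring of five at the transition state.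

That leaves the things a drawing cannot tell. Does the whole event happen in one go, or is there a stop on the way? Where on the path does the transition state lie? How far have the changing bonds come when the top is reached? And how high is the top?

Two conventions come in here, and they apply to everything below: unless something else is named, an energy here is an electronic energy at B3LYP-D3(BJ)/def2-SVP in the gas phase, and a barrier is counted from the complex of the two partners; charges are IAO charges and bond orders are Wiberg bond orders in the IAO basis.

On the question of a stop on the way, the calculation finds that the path runs in one stage.

Now walk along it. Near the start of the stretch, the thing to look at is how close each hydrogen stands to its new neighbour and whether the two hydrogens still hold each other. The calculation gives the following: at 9% of the stretch of the path in which the bonds change the electronic energy at B3LYP-D3(BJ)/def2-SVP in the gas phase is 14.3 kcal/mol above the complex of the two partners, with C1-Ha at 2.20 Å (bond order 0.05), O5-Hb at 1.79 Å (0.10), Ha-Hb at 0.78 Å (0.89).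

Next, look at the top of the hill. The same three distances and bond orders are the ones to watch, with the bond orders telling how the two hydrogens are shared between their old partner and their new ones. According to the calculation, at 57% of that stretch the energy is 30.2 kcal/mol, with C1-Ha at 1.69 Å (bond order 0.34), O5-Hb at 1.34 Å (0.41), Ha-Hb at 0.99 Å (0.51).

Where is that on the path? By the calculation, the transition state lies at 57% of the stretch of the path in which the bonds change, and judged by how far the bond changes have come, the transition state is central.

How do the split of the hydrogen molecule and the pick-up of Hb by oxygen compare at that point? The calculation finds that Ha-Hb and O5-Hb are about equally far along at the transition state.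

Each of the three bonds also has its own midpoint on the path. From the calculation, Ha-Hb is half changed at 58% of the stretch of the path in which the bonds change, O5-Hb is half changed at 59% of that stretch, and C1-Ha is half changed at 65% of that stretch.

What remains is the height of the climb. The calculation gives a barrier of 30.2 kcal/mol in electronic energy above the complex of the two partners at B3LYP-D3(BJ)/def2-SVP in the gas phase. On the same geometries, the second calculation gives a barrier of 32.3 kcal/mol in electronic energy above the complex of the two partners at ωB97M-V/def2-TZVP//B3LYP-D3(BJ)/def2-SVP in the gas phase.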